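In `COC(OC)[C:2](=[CH2:7])[CH2:4][O:8][C:5](C)=[S:6]>>COC(OC)[C:2]([CH2:7][S:6][C:5](C)=[O:8])=[CH2:4]`, C2, the middle carbon of the allyl unit, bears a dimethoxymethyl group, a carbon with two methoxy groups and one hydrogen. C5 bears a methyl group. C4 and C7 are methylene carbons with no further substituent. The reactant is a thiono ester: C5 holds S6 by a double bond and O8 by a single bond, and O8 links C5 to the allyl unit through C4, while C7 is the methylene end of the double bond to C2. The reaction takes place within this one molecule, and at the saddle point the six atoms S6, C5, O8, C4, C2 and C7 form a ring of chair shape. S6-C7 forms, a new carbon-sulfur bond that gives C7 the sulfur, and O8-C4 breaks, which parts C4 from oxygen. C5-O8 rises to a double bond and S6-C5 drops to a single bond, and C5 is a carbonyl carbon in the product, a thiol ester. C4-C2 rises to a double bond and C2-C7 drops to a single bond, and C4 is the methylene end of the alkene in the product.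

The numbers of 34 reactions of our own computing, each, as drawn, a [3,3] rearrangement of an O-allylic thiono compound to the S-allylic thiolo compound, drawn as one step, stand together on a card (a summary in numbers, counted over reactions of one class) of this reaction's class; they all start from an O-allyl thionoacetate with a group on the middle carbon of the allyl part; where a reaction has more than one path, the card counts the one that passes through a chair-shaped saddle point. The level is ωB97M-V/def2-TZVP//B3LYP-D3(BJ)/def2-SVP in the gas phase, the energies are electronic, and a barrier counts from the minimum at the reactant end of the path. The barriers on the card centre on a median of 33.3 kcal/mol and, for eight of ten, stay between 32.5 kcal/mol and 35.9 kcal/mol. The card's test on itself: each member is left out in turn and given the median of the others; the mean absolute error is 1.5 kcal/mol, and 76% of the estimates lie within two kcal/mol. For this reaction the estimate, the median of the other members, is 33.4 kcal/mol. The calculation on this reaction itself puts the barrier at 33.0 kcal/mol. Of the card's barriers eight in ten fill a range, and this one lies inside it. Estimate and calculation lie 0.4 kcal/mol apart, the estimate too high; on the mean the card errs by 1.5 kcal/mol, so this miss is the smaller. At the saddle point, S6-C7 spans 2.55 Å to 2.63 Å over the card's middle eight tenths, is estimated at 2.59 Å and calculated at 2.59 Å; O8-C4 spans 1.88 Å to 1.91 Å over the card's middle eight tenths, is estimated at 1.89 Å and calculated at 1.89 Å.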